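In the drawn reaction `CCC[S:7][O:3][CH2:9][C:2]#[C:6]CC>>CCC[S@@:7]([C:6](CC)=[C:2]=[CH2:9])=[O:3]`, a propyl group sits on sulfur S7, an ethyl group sits on the alkyne carbon C6, and the methylene carbon C9 stands between oxygen O3 and the alkyne carbon C2.

The step drawn here, read from left to right, is a [2,3]-sigmatropic rearrangement of a propargylic sulfenate to an allenyl sulfoxide.

The reactant is an open chain with no ring in it. Read from one end, it runs from the propyl group through S7 and O3 to C9, and on through the triple bond C6-C2 to the ethyl group. S7 carries two single bonds, one to the propyl group and one to O3, and it has no bond to any carbon of the alkyne. O3 has two single bonds, to S7 and to C9. C2 carries nothing beyond its bonds to C9 and C6, and C9 carries two hydrogens besides its bonds to O3 and C2.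

The reacting atoms are S7, O3, C9, C2 and C6. The propyl and ethyl groups lie outside this set, and the two hydrogens stay on C9. One bond forms, one breaks, and three change their order. C6-S7 forms as a new bond, and it joins the two ends of the reacting chain. C9-O3 breaks. C2-C9 rises to a double bond, O3-S7 rises to a double bond, and the triple bond C6-C2 drops to a double bond. At the saddle point, the reacting atoms form a ring of five atoms.

New in the product is the allene unit from C6 through C2 to the methylene end C9, with the ethyl group on C6. Also new is the sulfoxide sulfur S7, drawn with a defined configuration, which bears the propyl group, O3 and C6.

Counted from the reactant at its lowest located minimum; in this class one molecule passes through the saddle point; all at B3LYP-D3(BJ)/def2-SVP in the gas phase, the geometries and harmonic frequencies too.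

The energy that vibrations keep at absolute zero, the zero-point energy, differs between starting point and saddle point: that difference is added.

In electronic energy 23.0 kcal/mol, with zero-point energy 21.1 kcal/mol: this reaction's correction comes to -1.9 kcal/mol.

Four in five of 66 counted reactions of the class show a correction from -1.8 kcal/mol to -1.3 kcal/mol, median -1.5 kcal/mol.

A margin of 0.3 kcal/mol around the electronic barrier less 1.5 kcal/mol took in at least four in five of these reactions: keep it for a further reaction.

For this reaction the median correction gives 21.5 kcal/mol, the computed barrier 21.1 kcal/mol: a gap of 0.4 kcal/mol, outside the margin.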